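Start with what hangs on the atoms that react in `CC/[CH:3]=[N+:4](/C)[O-:1].N#CC[CH:5]=[CH2:8]>>CC[C@@H:3]1[N:4](C)[O:1][C@H:5](CC#N)[CH2:8]1`.

The step drawn here, read from left to right, is a 1,3-dipolar cycloaddition of a nitrone to an alkene.

The nitrone is `CC/[CH:3]=[N+:4](/C)[O-:1]`: C3 carries an ethyl group and one hydrogen and is double-bonded to N4, N4 carries a methyl group and the formal positive charge, and O1, bonded to N4, carries the formal negative charge. The alkene is `N#CC[CH:5]=[CH2:8]`: C5 carries one hydrogen and a cyanomethyl group, which puts the cyano group one carbon away from C5, and C8 is a methylene end. The product is `CC[C@@H:3]1[N:4](C)[O:1][C@H:5](CC#N)[CH2:8]1`, a single molecule with a saturated five-membered ring made up of O1, N4, C3, C8 and C5. C3-C8 is a new bond, joining the carbon with the ethyl group to the methylene end. O1-C5 is a new bond, joining the oxygen to the carbon with the cyanomethyl group. C3-N4 drops to a single bond, and C8-C5 drops to a single bond. The formal charges on N4 and O1 are gone in the product. C3 and C5 are drawn there as stereocentres.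

A reaction energy is the difference between the separate, relaxed molecules of the two sides; both levels are run on one set of geometries, from B3LYP-D3(BJ)/def2-SVP; electronic energies in the gas phase are used throughout. At B3LYP-D3(BJ)/def2-SVP this step's reaction energy is -31.7 kcal/mol; at B3LYP-D3(BJ)/def2-TZVP it is -24.3 kcal/mol; that is a shift of +7.4 kcal/mol. For this class (482 counted steps), the shift has its median at +7.3 kcal/mol; +6.2 kcal/mol to +8.4 kcal/mol holds eight of ten; this step, one of those counted, lies inside that span. For a further step of this class, its reaction energy at B3LYP-D3(BJ)/def2-SVP plus 7.3 kcal/mol stands for the one at B3LYP-D3(BJ)/def2-TZVP, allowing 1.1 kcal/mol (how far the span above reaches from its median); that margin is on the change of level alone. Worked on this step, -31.7 kcal/mol plus 7.3 kcal/mol makes -24.4 kcal/mol; the value computed at B3LYP-D3(BJ)/def2-TZVP is -24.3 kcal/mol, a gap of 0.1 kcal/mol, inside the margin.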